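Question: for the fragmentation `C[CH:2](C)[O:6][C@@H:8](C)[O:4]O>>C[CH:8]=[O:6].C[CH:2](C)[O:4]O`, how high is the barrier, how long are C2-O4 and C8-O4 at the saddle point, and where does the saddle point lie between the two sides?

The forecaster's first thought was that four atoms would have to exchange their bonds within one small ring. As drawn, the reactant `C[CH:2](C)[O:6][C@@H:8](C)[O:4]O` carries an isopropyl group on the ether oxygen O6 and a hydroperoxy group on C8, bonded through O4. The products are `C[CH:8]=[O:6]` and `C[CH:2](C)[O:4]O`. Between these pictures C2-O4 forms, C2-O6 breaks and C8-O4 breaks, and the reacting atoms C2, O6, C8 and O4 make up a ring of four atoms at the transition state.

The forecaster reasoned that such an exchange would force O4 to attack C2 from the same side from which O6 departs, so the barrier should be high. It thought that two features would bring the barrier down somewhat. The lone pair on O6 was expected to push the hydroperoxy group off C8, and the secondary carbon C2 was expected to bear some cationic character. The forecaster pictured an isopropyl cation sitting between the carbonyl oxygen and the hydroperoxide oxygen, with C8-O4 expected to be substantially broken. On the geometry, the forecaster argued that a displacement of this kind at a cation-like carbon should have long partial bonds, and that C2-O4 should therefore be long. It reasoned that C8-O4 should be stretched well past a normal single bond, though the small ring would keep O4 from moving very far from C8. With C8-O4 thought to be mostly gone and the carbonyl group thought to be largely developed, the forecaster concluded that the transition state would be late.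

Bond orders (Wiberg, IAO basis) and IAO charges are ours, at B3LYP-D3(BJ)/def2-SVP on the geometries of the RGD1 data set. The saddle point and the energies are that set's own: electronic energies at B3LYP-D3/TZVP in the gas phase, each side as the set optimised it, each molecule on its own. The set assigned the saddle point to this reaction with a trained classifier, and it reports no path followed from it at a DFT level.

The geometry comes before the energies. Between the isopropyl carbon and the hydroperoxy oxygen the optimised saddle point has a C2-O4 distance of 2.21 Å at the transition state. On this new contact: the forecast of 2.20 Å for C2-O4 is 0.01 Å shorter than the calculated value and counts as a hit. The bond from C2 to the ether oxygen is set beside it: C2-O4 at the transition state, 2.21 Å, is shorter than C2-O6, 2.40 Å. Next is the bond that ties the hydroperoxy group to C8, for which the structure shows a C8-O4 distance of 1.58 Å at the transition state. The forecast of 2.10 Å for C8-O4 is 0.52 Å longer than the calculated value.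

The bond orders describe the same picture in another measure. Around C2 the analysis finds a bond order of 0.26 for C2-O4 and a bond order of 0.29 for C2-O6. Around C8 it finds a bond order of 0.67 for C8-O4 and a bond order of 1.30 for C8-O6. Expressed as shares of each bond's change between reactant and products: C2-O6 has made 69% of its change in bond order, and C2-O4 has made 28% of its change in bond order. For the third bond, C8-O4 has made 27% of its change in bond order. C2-O6 is further along than C8-O4 at the transition state. Over the set, the three forming and breaking bonds have made 41% of their change in bond order on average at the transition state. As to where the saddle point stands between the two sides, the blind forecast that the transition state would be late does not hold: the saddle point is central.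

Now the energies. The two products lie at a 9.0 kcal/mol reaction energy. For the back reaction the data set has a 54.1 kcal/mol reverse barrier above the separate products. In the forward direction the calculation gives a barrier above the reactant that comes to 63.1 kcal/mol. For this height, the blind forecast of 72.0 kcal/mol for the barrier lies 8.9 kcal/mol over the calculated value.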